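`C[C@@H:9]1[CH2:7][C:8](c2c(F)c(F)c(F)c(F)c2F)=[N:5]1>>C/[CH:9]=[N:5]/[C:8](c1c(F)c(F)c(F)c(F)c1F)=[CH2:7]`

`C[C@@H:9]1[CH2:7][C:8](Cl)=[N:5]1>>C/[CH:9]=[N:5]/[C:8](Cl)=[CH2:7]`

One class holds both reactions shown: taken from left to right as drawn, either one is a four-electron ring opening of a 1-azetine.

One group is exchanged between the two: the pentafluorophenyl member carries a pentafluorophenyl ring on C8, and the chloro member carries a chlorine atom on C8. On the left-hand side of each reaction stands a four-membered ring with one nitrogen atom and three carbon atoms. Around that ring the atoms run N5, C9, C7, C8 and back to N5, with a double bond between C8 and N5 and a methyl group on C9. On the right-hand side of each reaction stands an open chain, with C9, N5, C8 and C7 in a row. The drawn change is the same for both reactions. C7-C9 breaks, and the right-hand side has no ring at that place. C7-C8 rises to a double bond, and C7 is now a methylene end. N5-C9 rises to a double bond. C8-N5 drops to a single bond. The exchanged group sits on C8 on each side, directly on an atom whose bonds change. On each side C8 is bonded to C7, one end of the broken bond; C9, the other end, lies further off. In the pentafluorophenyl member the group is attached through one ring carbon, and its five fluorine atoms lie further off from C8.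

Structures are not part of the comparison: reactants and products are those optimised at B3LYP-D3(BJ)/def2-SVP for both levels; either member's reaction energy is a difference between the reactant and the product, each at its lowest located minimum: right-hand side less left-hand side; what is compared throughout is the electronic reaction energy in the gas phase; lower means more negative or less positive, and a lower member is named only where the two differ by more than 1.0 kcal/mol.

At B3LYP/def2-SVP the pentafluorophenyl member shows a reaction energy of -4.5 kcal/mol, the chloro member one of -8.0 kcal/mol, so that the chloro member lies 3.5 kcal/mol lower.

At B3LYP-D3(BJ)/def2-SVP the reaction energy of the pentafluorophenyl member is -5.0 kcal/mol and that of the chloro member -7.9 kcal/mol: a difference of 2.9 kcal/mol, and the chloro member lies lower.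

The difference, the chloro member's reaction energy less the pentafluorophenyl member's, is what a formal exchange would cost or give: the chloro member's reaction forwards together with the pentafluorophenyl member's backwards.

On going from B3LYP/def2-SVP to B3LYP-D3(BJ)/def2-SVP the reaction energy of the pentafluorophenyl member shifts by -0.5 kcal/mol, the one of the chloro member by +0.1 kcal/mol; the difference was -3.5 kcal/mol and becomes -2.9 kcal/mol: a change of 0.6 kcal/mol.

From 336 reactions of this class 399 pairs were formed and counted: a reaction energy shifts by 1.0 kcal/mol in the median, a difference by 0.3 kcal/mol (sizes only); eight in ten differences change by 0.7 kcal/mol at most; 312 pairs can be ranked at B3LYP/def2-SVP, and at B3LYP-D3(BJ)/def2-SVP the ranking is unchanged in 297, reversed in 1 and lost, as too close, in 14; that count includes this pair.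

In the case of one more pair from this class, no correction is applied: the difference at B3LYP/def2-SVP is taken over at B3LYP-D3(BJ)/def2-SVP, and eight times out of ten that misses by 0.7 kcal/mol or less; the lower member stays the lower in 297 of 312 pairs that can be ranked; one reaction energy alone shifts by 1.0 kcal/mol in the median, at least double the 0.3 kcal/mol of a difference; the accuracy of either level is not what these counts test.

Carried over unchanged, this pair's difference would be off by 0.6 kcal/mol, within the 0.7 kcal/mol allowed; the chloro member stays the lower member, at B3LYP/def2-SVP and at B3LYP-D3(BJ)/def2-SVP.

How often such an estimate holds was counted on some computed cases of the class; for further cases it may hold less often.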